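A: How high is the barrier of this step?

B: Let us read the drawing before we come to that. `[Ru:4]<-1(<-[C]2N(CCN2c2c(cc(cc2C)C)C)c2c(cc(C)cc2C)C)(<-[CH2:3]=[CH:1]1Cn1c2ncc(cc2c(c1)C#N)C#N)([Cl])(=[CH:2]c1ccc(F)cc1)[Cl]>>[Ru:4]1([Cl])(<-[C]2N(c3c(cc(cc3C)C)C)CCN2c2c(cc(cc2C)C)C)([C@H:2](c2ccc(F)cc2)[CH2:3][C@H:1]1Cn1c2c(c(c1)C#N)cc(cn2)C#N)[Cl]`

A: A ruthenium carbene with an alkene on it. What else sits on the metal?

B: At the start Ru4 holds a dimesityl imidazolidinylidene carbene and two chloride ligands. The carbene carbon C2 is double-bonded to Ru4 and carries a fluorophenyl ring.

A: And the alkene?

B: It is C1-C3, with C3 a terminal methylene and C1 bearing a methylene group that ends at the ring nitrogen of a dicyano azaindole.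

A: Which atoms take part?

B: As drawn, C2-C3 forms; the side-on hold of the alkene gives way to a bond from C1 to Ru4. What happens here is a cycloaddition of a bound alkene to a ruthenium-carbon double bond. The end drawing holds a ruthenacyclobutane made of Ru4, C2, C3 and C1, with the fluorophenyl ring on C2 and the azaindole arm on C1.

A: The drawing leaves some questions open. Does C3 stay apart from the metal in that ring?

B: At the end C3 touches Ru4, although the drawing gives no bond.

A: Which spin state does the complex have?

B: All three points were calculated as singlets.

A: And what stands behind the numbers we are about to read?

B: The neural network potential OrbMol v2 supplied the energies and geometries; OrbMol v2 was fitted to ωB97M-V/def2-TZVPD, and a small network taught at that level on similar steps corrected energies and geometries alike.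

A: Then take the shape first. How far has the new link come at the saddle point?

B: C2-C3 moves from 2.09 Å in the transition state to 1.58 Å in the second minimum.

A: And the old alkene link?

B: At the saddle point C1-C3 comes to 1.42 Å; it is 1.36 Å in the first minimum and 1.58 Å in the second minimum.

A: What do the metal contacts do?

B: Ru4-C1 passes from 2.10 Å at the transition state to 1.94 Å in the second minimum. Ru4-C3 runs from 2.27 Å at the saddle to 2.21 Å in the second minimum. Ru4-C2 moves from 1.84 Å through 1.87 Å at the transition state to 1.97 Å.

A: Does the angle at the metal move as the ring shuts?

B: The angle C2-Ru4-C1 reads 97° in the transition structure, against 110° in the first minimum and 87° in the second minimum.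

A: Back to my first question, then. How high is it?

B: Gas-phase electronic energy is meant, measured from the first minimum. The forward step has a barrier of 1.5 kcal/mol. A single initial conformer stands behind the barrier.

A: And from the ring?

B: The ring faces a return barrier of 5.6 kcal/mol.

A: Where does the ring end up against the start?

B: Counted from the start, the final form is 4.1 kcal/mol lower. The electronic energies hold no zero-point energy.

A: How firmly can we take that barrier?

B: In one direction, forward or back, the barrier lies near the method's error.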